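The step as drawn is `C/C(O)=C(C)\N=[CH:4]\[NH2:9]>>C/C(O)=C(/C)N=[C:4]=[NH:9].[H][H]`. C4 carries three things: the hydrogen H4, the nitrogen N9, and a second nitrogen joined to it by a double bond. N9 carries H9 and one further hydrogen. The second nitrogen leads on to a carbon-carbon double bond: the end next to that nitrogen has a methyl group, and the other end has a methyl group and a hydroxyl group.

The two hydrogens that leave sit on neighbouring atoms, H4 on C4 and H9 on N9. Reading across the arrow, C4-H4 breaks, N9-H9 breaks, H9-H4 forms and N9-C4 rises to a double bond. What remains is a chain of nitrogen, carbon and nitrogen joined by double bonds, plus a hydrogen molecule. None of the bonds to the methyl groups or the hydroxyl group changes. At the saddle point the reacting atoms C4, N9, H9 and H4 form a ring of four atoms.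

The saddle point and the minima on both sides were optimised at B3LYP-D3(BJ)/def2-SVP, and every other level below is a single point on those geometries. Anyone quoting a barrier for this step has plain questions. How high is it at the level of the optimisation? What do the other two levels give? How far apart do they lie?

The level is B3LYP-D3(BJ)/def2-SVP in the gas phase and the energies are given in electronic energy, unless something else is named; a barrier is counted from the minimum at the reactant end of the path. On that footing the step costs a barrier in electronic energy above the minimum at the reactant end of the path at B3LYP-D3(BJ)/def2-SVP in the gas phase that comes to 87.9 kcal/mol. A single point with a second level brings a barrier in electronic energy above the minimum at the reactant end of the path at M06-2X/def2-TZVP//B3LYP-D3(BJ)/def2-SVP in the gas phase that comes to 95.9 kcal/mol. One with a third level brings a barrier in electronic energy above the minimum at the reactant end of the path at ωB97M-V/def2-TZVP//B3LYP-D3(BJ)/def2-SVP in the gas phase that comes to 95.7 kcal/mol.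

Now the other end of the path, with the hydrogen molecule split off. The calculation ends the step with a 30.0 kcal/mol reaction energy in electronic energy between the minima at the two ends of the path at B3LYP-D3(BJ)/def2-SVP in the gas phase. Beside that stands a 31.7 kcal/mol reaction energy in electronic energy between the minima at the two ends of the path at M06-2X/def2-TZVP//B3LYP-D3(BJ)/def2-SVP in the gas phase. The third entry is a 33.6 kcal/mol reaction energy in electronic energy between the minima at the two ends of the path at ωB97M-V/def2-TZVP//B3LYP-D3(BJ)/def2-SVP in the gas phase.

Last comes what a person switching levels has to allow for on the barrier, one level at a time, measured against the level of the optimisation. Taking the first single point, in electronic energy in the gas phase, the change from B3LYP-D3(BJ)/def2-SVP to M06-2X/def2-TZVP//B3LYP-D3(BJ)/def2-SVP raises the barrier, counted from the minimum at the reactant end of the path, by 8.0 kcal/mol. For the second, in electronic energy in the gas phase, the change from B3LYP-D3(BJ)/def2-SVP to ωB97M-V/def2-TZVP//B3LYP-D3(BJ)/def2-SVP raises the barrier, counted from the minimum at the reactant end of the path, by 7.7 kcal/mol.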